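How high is the barrier for `CO[C:7]1=[C:6](O[Si](C)(C)C)[CH2:9][O:3][C:1](=O)[CH2:4]1>>CO[C:7]([C:6](O[Si](C)(C)C)=[CH2:9])=[CH2:4].O=[C:1]=[O:3]`, and how much does that number depend on the level of theory?

Let us start with the bonds. Two bonds have to break: C4-C1 and C9-O3. No bond forms between atoms that were unbonded; everything else is a change of order. C4-C7 rises to a double bond, and so does C6-C9. O3-C1 also rises to a double bond, while C7-C6 drops to a single bond. Now look at the ring as drawn. It has six atoms, running C1, O3, C9, C6, C7, C4, with the methoxy group on C7 and the trimethylsilyloxy group on C6. C1 leaves with both of its oxygens as carbon dioxide, and C4 and C9 become the two methylene ends of the diene.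

As drawn, from left to right, this step is a retro-hetero-Diels-Alder loss of carbon dioxide from a 3,6-dihydro-2-pyranone to a diene.

A barrier needs a saddle point. That saddle point and the minima on both sides were optimised at B3LYP-D3(BJ)/def2-SVP, and every other level here is a single point on those geometries. Unless something else is named, an energy here is an electronic energy at B3LYP-D3(BJ)/def2-SVP in the gas phase, and a barrier is counted from the reactant at its lowest located minimum.

Three questions are open. What does another basis set do to the barrier while the functional keeps its name? What does another functional do? And what happens across a pair of levels that share a functional and differ in basis set?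

Take the basis set alone to begin with: going from B3LYP-D3(BJ)/def2-SVP to B3LYP-D3(BJ)/6-31G(d)//B3LYP-D3(BJ)/def2-SVP, in electronic energy in the gas phase, lowers the barrier, counted from the reactant at its lowest located minimum, by 1.6 kcal/mol. Now a level with another functional and another basis set: going from B3LYP-D3(BJ)/def2-SVP to PBE0-D3(BJ)/def2-TZVP//B3LYP-D3(BJ)/def2-SVP, in electronic energy in the gas phase, raises the barrier, counted from the reactant at its lowest located minimum, by 2.3 kcal/mol. Then comes the pair that shares a functional. For the one member, going from B3LYP-D3(BJ)/def2-SVP to ωB97X-D/6-311+G(d,p)//B3LYP-D3(BJ)/def2-SVP, in electronic energy in the gas phase, raises the barrier, counted from the reactant at its lowest located minimum, by 2.9 kcal/mol. For the other member, going from B3LYP-D3(BJ)/def2-SVP to ωB97X-D/def2-TZVP//B3LYP-D3(BJ)/def2-SVP, in electronic energy in the gas phase, raises the barrier, counted from the reactant at its lowest located minimum, by 3.9 kcal/mol.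

Those are the differences. Now for the barriers themselves, in the same order, beginning with the level of the geometries. For this saddle point, the barrier in electronic energy above the reactant at its lowest located minimum in the gas phase, always with the saddle point and the minima on both sides as optimised at B3LYP-D3(BJ)/def2-SVP, comes to 30.3 kcal/mol at B3LYP-D3(BJ)/def2-SVP, 28.6 kcal/mol at B3LYP-D3(BJ)/6-31G(d), 32.6 kcal/mol at PBE0-D3(BJ)/def2-TZVP, 33.1 kcal/mol at ωB97X-D/6-311+G(d,p) and 34.2 kcal/mol at ωB97X-D/def2-TZVP.

What about the energy of the whole step, from `COC1=C(O[Si](C)(C)C)COC(=O)C1` to the diene and carbon dioxide?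

The level of the geometries gives a -1.2 kcal/mol reaction energy in electronic energy between the separate, relaxed molecules of the two sides at B3LYP-D3(BJ)/def2-SVP in the gas phase. Changing the basis set alone, the calculation arrives at a -0.4 kcal/mol reaction energy in electronic energy between the separate, relaxed molecules of the two sides at B3LYP-D3(BJ)/6-31G(d)//B3LYP-D3(BJ)/def2-SVP in the gas phase. The next level in our order yields a -0.5 kcal/mol reaction energy in electronic energy between the separate, relaxed molecules of the two sides at PBE0-D3(BJ)/def2-TZVP//B3LYP-D3(BJ)/def2-SVP in the gas phase. The pair that shares a functional comes out with a -4.0 kcal/mol reaction energy in electronic energy between the separate, relaxed molecules of the two sides at ωB97X-D/6-311+G(d,p)//B3LYP-D3(BJ)/def2-SVP in the gas phase and a -5.2 kcal/mol reaction energy in electronic energy between the separate, relaxed molecules of the two sides at ωB97X-D/def2-TZVP//B3LYP-D3(BJ)/def2-SVP in the gas phase.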